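Which bonds have to be made and broken in `CC(=O)/[CH:3]=[N+:2](/C)[O-:8].O=C1OC[CH:5]=[CH:6]1>>CC(=O)[C@@H:3]1[N:2](C)[O:8][C@@H:6]2C(=O)OC[C@H:5]12`? Read the labels with me. C3-C5 forms and O8-C6 forms, which gives you two new bonds. The double bond C3-N2 drops to a single bond, and the double bond C5-C6 drops to a single bond. What do those atoms carry? C3 bears the acetyl group, N2 bears a methyl group and the positive formal charge, and O8 bears the negative formal charge. In the other molecule, C5 and C6 belong to a ring of five atoms that holds an ester group: C6 is joined to the carbonyl carbon and C5 to the methylene carbon. Now go round the product: C3, N2, O8, C6 and C5 make up a new ring of five atoms, fused to the old ring at C5 and C6.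

The step drawn here, read from left to right, is a 1,3-dipolar cycloaddition of a nitrone to an alkene.

The calculation locates a saddle point for this step. There the reacting atoms form a ring of five atoms, in the exo arrangement, with the carbonyl group on C3 s-trans. That saddle point and the minima on both sides were optimised at B3LYP-D3(BJ)/def2-SVP, and every other level you meet here is a single point on those structures. Two questions are open. How high is the barrier? And how far does that number differ from level to level?

For the energies, the setting, unless another is named: electronic energy, B3LYP-D3(BJ)/def2-SVP, the gas phase, with a barrier measured from the separated molecules. The climb to the saddle point comes out as a 9.3 kcal/mol barrier in electronic energy above the separated molecules at B3LYP-D3(BJ)/def2-SVP in the gas phase. Take the other levels in the order their names suggest: the one with the same basis set, then the one with another functional and another basis set. The single point on those structures yields a 19.3 kcal/mol barrier in electronic energy above the separated molecules at B3LYP/def2-SVP//B3LYP-D3(BJ)/def2-SVP in the gas phase. The remaining level gives a 15.8 kcal/mol barrier in electronic energy above the separated molecules at M06-2X/def2-TZVP//B3LYP-D3(BJ)/def2-SVP in the gas phase.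

What about the two ends of the step? For the whole step, the calculation has a -21.6 kcal/mol reaction energy in electronic energy between the separate, relaxed molecules of the two sides at B3LYP-D3(BJ)/def2-SVP in the gas phase. Next comes a -12.6 kcal/mol reaction energy in electronic energy between the separate, relaxed molecules of the two sides at B3LYP/def2-SVP//B3LYP-D3(BJ)/def2-SVP in the gas phase, and then a -24.8 kcal/mol reaction energy in electronic energy between the separate, relaxed molecules of the two sides at M06-2X/def2-TZVP//B3LYP-D3(BJ)/def2-SVP in the gas phase.

Now set the barriers against the geometry's own level. What does the dispersion term do? At B3LYP-D3(BJ)/def2-SVP, in electronic energy, the D3(BJ) dispersion term lowers the barrier, counted from the separated molecules, by 10.0 kcal/mol. And the last level on your list? In electronic energy in the gas phase, the change from B3LYP-D3(BJ)/def2-SVP to M06-2X/def2-TZVP//B3LYP-D3(BJ)/def2-SVP raises the barrier, counted from the separated molecules, by 6.5 kcal/mol.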